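`CO/[CH:5]=[CH:9]/C.C[C:7](=[O:3])[O:1][OH:4]`

As drawn, both reactions use the same peracid: O4 is the terminal hydroxyl oxygen and carries H4, O1 links O4 to the carbonyl carbon C7, and O3 is the carbonyl oxygen. Both alkenes have a double bond between C5 and C9 and a methyl group on C9. The one change sits on C5, which bears a methoxy group in `C/[CH:9]=[CH:5]/OC` and a methyl group in `C/[CH:9]=[CH:5]/C`. C5 is itself a reacting atom. C5-O4 and C9-O4 form, O4-O1 and O4-H4 break, and H4-O3 forms. The products are an epoxide and acetic acid.

From these structures the forecaster pictured the peracid oxygen as the electrophile and the alkene as the nucleophile. It reasoned that anything adding electron density to the double bond should ease the reaction. A methoxy group on C5 would feed a lone pair into the double bond and would enrich C9. Any positive charge building at C5 should draw support from the adjacent oxygen. A methyl group on C5 would donate to a lesser degree. The forecaster concluded that the methoxy member should have the lower barrier, and it guessed a size for the gap between the two.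

Unless something else is named, an energy here is an electronic energy at ωB97M-V/def2-TZVP on geometries from B3LYP-D3(BJ)/def2-SVP in the gas phase, and a barrier is counted from the separated molecules. On the direction, the blind forecast that the methoxy member would have the lower barrier holds: the barrier in electronic energy above the separated molecules at ωB97M-V/def2-TZVP//B3LYP-D3(BJ)/def2-SVP in the gas phase for the methyl member, 21.4 kcal/mol, is higher than that for the methoxy member, 19.2 kcal/mol. As for the gap itself, the blind forecast of 4.0 kcal/mol for the gap by which the methoxy member would lie below the other, both barriers taken in electronic energy above the separated molecules at ωB97M-V/def2-TZVP//B3LYP-D3(BJ)/def2-SVP in the gas phase, came out 1.8 kcal/mol too large, which counts as a hit. Stated from one member to the other, the barrier in electronic energy above the separated molecules at ωB97M-V/def2-TZVP//B3LYP-D3(BJ)/def2-SVP in the gas phase of the methoxy member lies 2.2 kcal/mol below that of the methyl member.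

Next come the transition states. Bond orders are Wiberg bond orders in the IAO basis, at B3LYP-D3(BJ)/def2-SVP. The changed group stands on C5. The bond to ask about now is C5-O4. C5-O4 at the transition state of the methyl member, 2.10 Å, is shorter than that bond at the transition state of the methoxy member, 2.33 Å. Its partner in the new ring is C9-O4, on the carbon that carries a methyl group in each member. C9-O4 and C5-O4 are about equally far along at the transition state of the methyl member. C9-O4 at the transition state of the methoxy member, 2.07 Å, is shorter than C5-O4, 2.33 Å, and at the transition state of the methoxy member, C5-O4 is less advanced than C9-O4.

Then comes O4-O1, the bond that breaks at the oxygen being delivered. The transition states show O4-O1 at 1.81 Å at the transition state of the methoxy member and O4-O1 at 1.84 Å at the transition state of the methyl member. At the transition state of the methyl member, H4-O3 is less advanced than O4-O1, and at the transition state of the methoxy member, H4-O3 is less advanced than O4-O1.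

The remaining question concerns the transfer of H4 from O4 to O3. H4-O3 at the transition state of the methoxy member, 1.68 Å, is longer than that bond at the transition state of the methyl member, 1.62 Å. The two members are about the same in the C9-O4 distance, the O4-H4 distance and the mean share of their change in bond order that the several forming and breaking bonds have made, all at the transition state. How evenly the bonds change is a separate matter. The synchronicity at the transition state of the methyl member, 0.74, is larger than that at the transition state of the methoxy member, 0.62. The transition state is early in both members. For the end of the step, the reaction energy in electronic energy between the separate, relaxed molecules of the two sides at ωB97M-V/def2-TZVP//B3LYP-D3(BJ)/def2-SVP in the gas phase for the methyl member, -52.1 kcal/mol, and that for the methoxy member, -53.1 kcal/mol, are about the same.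

How does the barrier go with the C5-O4 distance at the transition state in this pair?

In this pair the lower barrier in electronic energy above the separated molecules at ωB97M-V/def2-TZVP//B3LYP-D3(BJ)/def2-SVP in the gas phase goes with the longer C5-O4 distance at the transition state.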